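A boron atom with two methoxy groups stands on the methylene carbon of a propargyl unit, and a furan ring stands on the alkyne carbon at the other end of that unit, in the step `CO[B:8](OC)[CH2:2][C:9]#[C:1]c1ccco1.[CH2:4]=[O:6]>>CO[B:8](OC)[O:6][CH2:4][C:1](c1ccco1)=[C:9]=[CH2:2]`. The step drawn here, read from left to right, is a propargylboration of an aldehyde, in which the far end of the triple bond takes the carbonyl carbon over a ring of six. The boron-bearing reactant is a dimethyl propargylboronate, and its furan ring is attached to C1 through the ring carbon next to the ring oxygen. The partner is formaldehyde: its carbonyl carbon C4 bears two hydrogen atoms, and its carbonyl oxygen is O6. The atoms of the ring named above are C1, C9, C2, B8, O6 and C4. The product side holds a single molecule, an allene and a borate ester in one. Two bonds are new in it: C1-C4 joins the furan-bearing alkyne carbon to the carbonyl carbon, and B8-O6 joins boron to the carbonyl oxygen. C2-B8 is lost, which leaves boron bound to three oxygen atoms and to no carbon. C9-C2 rises to a double bond, and C2 becomes the methylene end of the allene. C1-C9, a triple bond in the reactant, is a double bond in the product. O6-C4 drops to a single bond, and C4 is a methylene group between C1 and O6 on the product side. A reaction energy here is the product side's energy less the reactant side's, taken between the separate, relaxed molecules of the two sides; a single level serves throughout, B3LYP-D3(BJ)/def2-SVP in the gas phase, for geometries and harmonic frequencies too; in this class two molecules become one; each species counts as an ideal gas at 1 atm, 298.15 K. The electronic reaction energy of this step, -51.4 kcal/mol, becomes -33.9 kcal/mol in free energy: the correction amounts to +17.5 kcal/mol. Two molecules end as one, so free motion has turned into vibration: the entropy term alone comes to +14.4 kcal/mol; zero-point energy and thermal enthalpy make up the other +3.1 kcal/mol of the correction. Across all classes, over 22,021 computed steps in which two molecules become one (none larger than 28 non-hydrogen atoms), around a median of +18.1 kcal/mol, four in five of the corrections lie from +16.1 kcal/mol to +19.7 kcal/mol; for a step whose class is not counted, that gives: electronic reaction energy plus 18.1 kcal/mol, margin 2.0 kcal/mol. The margin is too narrow for some kinds of joining, though, whose correction is only about 15 kcal/mol. The 34 steps counted for this class have their median correction at +15.9 kcal/mol, and four in five of the corrections lie between +14.8 kcal/mol and +16.7 kcal/mol; the step told here stands over that range. For a further step of the class: add 15.9 kcal/mol to its electronic reaction energy to obtain the one in free energy; margin 1.1 kcal/mol, as far as that range reaches from the median; what the margin covers is the correction's spread, not the error of a reaction energy. The coarser rule, worked on this step, gives -33.3 kcal/mol where the calculation has -33.9 kcal/mol: 0.6 kcal/mol apart, inside the coarser rule's margin of 2.0 kcal/mol. By the class's median, -51.4 kcal/mol plus 15.9 kcal/mol, the estimate for this step is -35.5 kcal/mol: a gap of 1.6 kcal/mol to the computed -33.9 kcal/mol, outside the class's margin of 1.1 kcal/mol; here the coarser rule comes nearer.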